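In the reaction `O=[c:4]1[o:3][c:9](-c2ccc(-c3ccc(F)cc3)s2)[n:5][s:8]1>>O=[C:4]=[O:3].Fc1ccc(-c2ccc([C:9]#[N+:5][S-:8])s2)cc1`, a carbonyl oxygen outside the ring sits on C4 and a thiophene ring sits on C9, joined through one of the two thiophene carbons next to its sulfur. The step drawn here, read from left to right, is a loss of carbon dioxide from a 1,3,4-oxathiazol-2-one to a nitrile sulfide.

The reactant is a neutral molecule with a five-membered oxathiazolone ring, built from C4, O3, C9, N5 and S8 in that order, with S8 bonded back to C4. C4 has three partners: the outer oxygen, O3 and S8. C9 also has three: O3, N5 and the thiophene carbon. N5 and S8 carry only their ring neighbours. The thiophene bears a fluorophenyl ring on its other carbon next to sulfur, and the fluorine stands para to the thiophene link.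

The product side holds two molecules. One is carbon dioxide, made of C4, O3 and the outer oxygen of the reactant, with C4 doubly bonded to both oxygens. The other is the nitrile sulfide, an open chain in which the thiophene carbon is bonded to C9, C9 is triply bonded to N5, and N5 is bonded to S8. N5 carries a formal positive charge and S8 a formal negative charge. Two ring bonds are gone, C9-O3 and S8-C4, and their loss divides the ring into these two fragments. Every bond of the product side joins atoms already bonded in the reactant. C4-O3 rises to a double bond. C9-N5, drawn double in the ring, is drawn triple in the nitrile sulfide.

Both levels are run on one set of geometries, from B3LYP-D3(BJ)/def2-SVP; electronic energies in the gas phase are used throughout; each reaction energy is taken between the separate, relaxed molecules of the two sides. This step's reaction energy reads 13.3 kcal/mol at B3LYP-D3(BJ)/def2-SVP and 22.2 kcal/mol at ωB97M-V/def2-TZVP: the reaction energy shifts by +8.9 kcal/mol. Among the 261 steps counted for this class, the same change of level shifts the reaction energy by +7.5 kcal/mol in the median, by +6.1 kcal/mol to +9.0 kcal/mol in eight of ten; among those counted, this step lies inside that span. For a further step of this class, the estimate of the reaction energy at ωB97M-V/def2-TZVP is the value at B3LYP-D3(BJ)/def2-SVP plus 7.5 kcal/mol; the margin is 1.5 kcal/mol, as far as that span reaches from the median; such a margin covers the move from one level to the other and says nothing of the error left at the second. For this step the rule yields 13.3 kcal/mol plus 7.5 kcal/mol, that is 20.8 kcal/mol, against 22.2 kcal/mol at ωB97M-V/def2-TZVP, a gap of 1.4 kcal/mol, inside the margin.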